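`[CH:2]1=[CH:3][CH2:7][S:5][CH:9]=[CH:8]1>>[CH:2](/[CH:3]=[CH2:7])=[CH:8]/[CH:9]=[S:5]`

`O=C[C:2]1=[CH:3][CH2:7][S:5][CH:9]=[CH:8]1>>O=C/[C:2]([CH:3]=[CH2:7])=[CH:8]/[CH:9]=[S:5]`

Taken from left to right as drawn, the one reaction is a six-electron ring opening of a 2H-thiopyran, in which the bond from sulfur to the saturated ring carbon breaks, to an open-chain thiocarbonyl compound with a cis middle double bond and so is the other. The single change between the two reactions stands on C2: the hydrogen member bears a hydrogen there, the formyl member a formyl group. The left-hand side of each reaction is a six-membered ring of one sulfur and five carbon atoms. In it, the saturated carbon C7 is bonded to S5 and C3. The right-hand side of each is an open chain with a methylene end at C7 and a sulfur end at S5. S5-C7 breaks, and the ring is gone. S5-C9 rises to a double bond. C7-C3 rises to a double bond. C2-C8 rises to a double bond. C3-C2 drops to a single bond. C8-C9 drops to a single bond. On each side the formyl group sits on C2, an atom whose bonds change, between C3 and C8. C2 stands two bonds from C7 and three from S5.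

The structures of reactants and products were optimised once, in the gas phase, and both media use them; neither the kind of energy nor the level changes: each number is an electronic reaction energy at B3LYP-D3(BJ)/def2-SVP; two reaction energies within 1.0 kcal/mol of each other are too close to call; otherwise the more negative one is named as the lower; for both members the reaction energy is taken between the reactant and the product, each at its lowest located minimum, right-hand side less left-hand side. The reaction energies in the gas phase are 12.9 kcal/mol (the hydrogen member) and 17.1 kcal/mol (the formyl member): the hydrogen member is lower in reaction energy by 4.2 kcal/mol. In a conductor-like polarizable continuum model of acetonitrile the reaction energy of the hydrogen member is 11.4 kcal/mol and that of the formyl member 17.7 kcal/mol; the two differ by 6.3 kcal/mol, with the hydrogen member the lower. Run the formyl member's reaction forwards and the hydrogen member's backwards, on paper: the energy of that exchange is the formyl member's reaction energy less the hydrogen member's. The shifts from the gas phase to the conductor-like model of acetonitrile are -1.5 kcal/mol (the hydrogen member) and +0.6 kcal/mol (the formyl member); with its sign, the difference is +4.2 kcal/mol before and +6.3 kcal/mol after the change, 2.1 kcal/mol apart. For this class the count runs over 222 pairs, which draw on 205 reactions: 0.6 kcal/mol is the median size of a difference's change, 1.5 kcal/mol that of a reaction energy's shift; in eight pairs out of ten the change is 1.3 kcal/mol or less; for the 181 pairs that can be ranked in the gas phase, the ranking in the conductor-like model of acetonitrile is the same in 173, reversed in none and too close to call in 8; this pair is part of that count. For one more pair from the class, take the difference in the conductor-like model of acetonitrile to be its value in the gas phase: within 1.3 kcal/mol of that value eight times out of ten; the lower member stays the lower in 173 of 181 pairs that can be ranked; one reaction energy alone shifts by 1.5 kcal/mol in the median, at least double the 0.6 kcal/mol of a difference; agreement between the two settings is counted; the accuracy of the continuum model is a separate matter. This pair's own difference changes by 2.1 kcal/mol between the two settings, outside the rule's 1.3 kcal/mol; and the hydrogen member keeps the lower reaction energy from the gas phase to the conductor-like model of acetonitrile.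

How often such an estimate holds was counted on some computed cases of the class; for further cases it may hold less often.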